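The question is what happens along the path of the step `CC[C:4](=[O:9])/[CH:3]=[C:8](/C)[O:5][C:2](=O)CC>>CC/[C:4]([O:9][C:2](=O)CC)=[CH:3]/[C:8](C)=[O:5]` and how high its barrier is.

The ester carbon C2 carries an ethyl group and a carbonyl oxygen, and it sits on O5. O5 is bonded to C8, which also bears a methyl group and is double bonded to C3. C3 is joined to C4, which bears a second ethyl group and the carbonyl oxygen O9. On the right-hand side of the reaction C2 sits on O9, and O5 is the carbonyl oxygen at C8, which keeps its methyl group. So O9-C2 forms and O5-C2 breaks. As drawn, C4-C3 rises to a double bond, C8-O5 rises to a double bond, O9-C4 drops to a single bond and C3-C8 drops to a single bond.

As drawn, from left to right, this step is a 1,5-shift of an acyl group between the two oxygens of an enol ester of a 1,3-dicarbonyl compound.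

From the structures one would expect O9 to attack C2 and O5 to depart, with C2 bridged between them in a cyclic arrangement. The forecaster expected a cyclic transfer along a preorganized chain to be thermally accessible. The forecaster judged reactant and product to be near-isomers of one type, so the step should be close to thermoneutral and the transition state should sit near the midpoint. Attack at an ester carbonyl was expected to run ahead of the departure of the leaving group. O9-C2 should therefore change before O5-C2. The path should pass through a tetrahedral-like region, and the forecaster concluded that it would run in two stages around the single transition state.

For the energies that follow, here the level is B3LYP-D3(BJ)/def2-SVP in the gas phase, energies are told in electronic energy and a barrier is measured from the minimum at the reactant end of the path, save where something else is named. Attention now goes to C2 and its bonds to O9 and O5, and by bond order is meant the Wiberg bond order in the IAO basis. On the climb, look at O9-C2 and O5-C2: once 24% of the stretch of the path in which the bonds change lies behind, the electronic energy at B3LYP-D3(BJ)/def2-SVP in the gas phase has come to 5.6 kcal/mol above the minimum at the reactant end of the path; O9-C2 measures 2.17 Å (bond order 0.12), O5-C2 measures 1.44 Å (0.85).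

Where does the transition state lie? 53% of the stretch of the path in which the bonds change lies before the transition state. The blind forecast that the transition state would be central holds: at the transition state the two forming and breaking bonds stand, on average, at 49% of their change in bond order; under 40% counts as early and over 60% as late, so it is central; the per cent of the stretch measures something else, the place on the way.

Do O9-C2 and O5-C2 change together or one after the other? O9-C2 reaches half of its change at 55% of the stretch of the path in which the bonds change, while O5-C2 reaches half of its change at 52% of that stretch. The blind forecast that O9-C2 would change before O5-C2 along the path stays open: the calculation does not settle it. As for the shape, the forecast that the path would run in two stages does not hold: along the path the bonds change in one stage.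

How high is the barrier? The calculation gives a 13.7 kcal/mol barrier at ωB97M-V/def2-TZVP//B3LYP-D3(BJ)/def2-SVP in the gas phase, in electronic energy, above the minimum at the reactant end of the path. Beside it stands a 12.0 kcal/mol barrier at B3LYP-D3(BJ)/def2-SVP in the gas phase, in electronic energy, above the minimum at the reactant end of the path. The blind forecast of 24.0 kcal/mol for the barrier in electronic energy above the minimum at the reactant end of the path at B3LYP-D3(BJ)/def2-SVP in the gas phase lies 12.0 kcal/mol over the calculated value.

Then the eye goes back to O9-C2 and O5-C2: once 99% of the stretch of the path in which the bonds change lies behind, the electronic energy at B3LYP-D3(BJ)/def2-SVP in the gas phase has come to 1.7 kcal/mol above the minimum at the reactant end of the path; O9-C2 measures 1.42 Å (bond order 0.90), O5-C2 measures 2.37 Å (0.06). The point at 99% of that stretch is not the path's end: its energy stands 2.3 kcal/mol above the minimum at the product end of the path. The step comes with a reaction energy of -0.6 kcal/mol at B3LYP-D3(BJ)/def2-SVP in the gas phase, in electronic energy, between the minima at the two ends of the path.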